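`CC(C)[N:1]=[N+:7]=[N-:3].C[C:4](C)=[CH2:9]>>CC(C)[N:1]1[N:7]=[N:3][C:4](C)(C)[CH2:9]1`

`C[N:1]=[N+:7]=[N-:3].C[C:4](C)=[CH2:9]>>C[N:1]1[N:7]=[N:3][C:4](C)(C)[CH2:9]1`

The two reactions shown share their class: either one, taken from left to right as drawn, is a 1,3-dipolar cycloaddition of an azide to an alkene.

The single change between the two structures lies on N1: the isopropyl member has an isopropyl group there, the methyl member a methyl group. The left-hand side of each reaction holds two separate molecules. One is the azide, an open chain of N1, N7 and N3 with a formal positive charge on N7 and a formal negative charge on N3. The other is an alkene with a double bond C4-C9, in which C4 bears two methyl groups and C9 is a terminal methylene end. The right-hand side of each reaction holds one molecule, a five-membered ring of N1, N7, N3, C4 and C9 that carries no formal charges. The changes between the two sides are the same for both members. Two bonds form, N1-C9 and N3-C4. C4-C9 drops to a single bond, and N1-N7 drops to a single bond. No bonded pair of atoms is parted in the drawing. The changed group sits directly on N1, an atom whose bonds change: on the left-hand side N1 is the end of the azide chain, and on the right-hand side it is a ring atom bonded to N7 and C9.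

Reactants and products keep the structures optimised at B3LYP-D3(BJ)/def2-SVP, at whichever level their energy is computed; one definition serves both members: right-hand side less left-hand side, taken between the separate, relaxed molecules of the two sides; reaction energies are ranked with their signs, the more negative being the lower, and not ranked at 1.0 kcal/mol or less apart; neither the kind of energy nor the medium changes: each number is an electronic reaction energy in the gas phase.

At B3LYP-D3(BJ)/def2-SVP, -27.7 kcal/mol is computed as the reaction energy of the isopropyl member, -29.0 kcal/mol as that of the methyl member; the difference comes to 1.3 kcal/mol, and the lower value belongs to the methyl member.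

The isopropyl member's reaction energy at B3LYP-D3(BJ)/def2-TZVP amounts to -21.0 kcal/mol, the methyl member's to -22.5 kcal/mol; the difference comes to 1.5 kcal/mol, and the lower value belongs to the methyl member.

The methyl member's reaction energy less the isopropyl member's equals the energy of an exchange on paper, in which the methyl member's reaction runs forwards and the isopropyl member's backwards.

The isopropyl member's reaction energy shifts by +6.7 kcal/mol between B3LYP-D3(BJ)/def2-SVP and B3LYP-D3(BJ)/def2-TZVP; the methyl member's shifts by +6.5 kcal/mol: the difference goes from -1.3 kcal/mol to -1.5 kcal/mol, a change of 0.2 kcal/mol.

The count for this class covers 490 pairs built from 505 reactions: 0.4 kcal/mol is the median size of a difference's change, 6.8 kcal/mol that of a reaction energy's shift; in eight pairs out of ten the change is 0.9 kcal/mol or less; of 350 pairs with a lower member at B3LYP-D3(BJ)/def2-SVP, that member is still the lower at B3LYP-D3(BJ)/def2-TZVP in 299, the other one in 1, and the call is too close in 50; that count includes this pair.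

If a further pair from the class is to be judged, the difference at B3LYP-D3(BJ)/def2-SVP is kept as the estimate at B3LYP-D3(BJ)/def2-TZVP, with 0.9 kcal/mol either way covering eight cases out of ten; the ranking is kept in 299 of 350 ranked pairs; single reaction energies are shifted at least twice as much, 6.8 kcal/mol against 0.4 kcal/mol in the median; whether either level is right in itself, these counts do not say.

Carried over unchanged, this pair's difference would be off by 0.2 kcal/mol, within the 0.9 kcal/mol allowed; the methyl member stays the lower member, at B3LYP-D3(BJ)/def2-SVP and at B3LYP-D3(BJ)/def2-TZVP.

How often such an estimate holds was counted on some computed cases of the class; for further cases it may hold less often.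

The reaction energies are better taken from ωB97M-V/def2-TZVP, which on the same geometries gives -31.1 kcal/mol for the isopropyl member and -32.4 kcal/mol for the methyl member.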